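`C[C:9]1(C)[C:6](=O)[O:1][C@@H:8]1c1ccncc1>>C[C:9](C)=[CH:8]c1ccncc1.O=[C:6]=[O:1]`

`C[C:9]1(C)[C:6](=O)[O:1][C@H:8]1C(F)(F)F>>C[C:9](C)=[CH:8]C(F)(F)F.O=[C:6]=[O:1]`

Taken from left to right as drawn, the one reaction is a loss of carbon dioxide from a beta-lactone ([2+2] cycloreversion to an alkene) and so is the other.

Same in both reactions: the left-hand side is a single molecule, a beta-lactone with its four-membered ring, and the right-hand side is two molecules, an alkene and carbon dioxide. Reading round the ring as drawn, the atoms are O1, C6, C9 and C8. C6 is the carbonyl carbon, C9 carries two methyl groups, and C8 carries one hydrogen plus the group that varies. Two ring bonds are lost from left to right: C9-C6 and C8-O1. C9-C8 rises to a double bond, and that is the alkene. O1-C6 rises to a double bond, so carbon dioxide is C6 with O1 and the carbonyl oxygen. One group is changed between the two reactions. The 4-pyridyl member has a 4-pyridyl ring on C8; the trifluoromethyl member has a trifluoromethyl group there. On the left-hand side that group sits directly on C8, a ring atom whose bonds change. On the right-hand side it sits directly on C8 again, now an alkene carbon, with the two methyl groups at the other alkene carbon, C9.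

One definition serves both members: right-hand side less left-hand side, taken between the separate, relaxed molecules of the two sides; only the kind of energy changes; level and medium stay B3LYP-D3(BJ)/def2-SVP and the gas phase; reactants and products keep the structures optimised at B3LYP-D3(BJ)/def2-SVP, where their harmonic frequencies are computed as well; lower means further towards the negative; at 1.0 kcal/mol or less apart, two reaction energies are too close to call; each free energy is that of ideal gases at 1 atm and 298.15 K; two product molecules have more free motion than the one reactant had, and only the free energy counts that gain of entropy.

The reaction energies in electronic energy are -10.9 kcal/mol (the 4-pyridyl member) and -12.2 kcal/mol (the trifluoromethyl member): the trifluoromethyl member is lower in reaction energy by 1.3 kcal/mol.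

In free energy, -24.7 kcal/mol is computed as the reaction energy of the 4-pyridyl member, -27.0 kcal/mol as that of the trifluoromethyl member: the trifluoromethyl member is lower in reaction energy by 2.3 kcal/mol.

The difference, the trifluoromethyl member's reaction energy less the 4-pyridyl member's, is what a formal exchange would cost or give: the trifluoromethyl member's reaction forwards together with the 4-pyridyl member's backwards.

The shifts from electronic energy to free energy are -13.8 kcal/mol (the 4-pyridyl member) and -14.8 kcal/mol (the trifluoromethyl member); the difference between the two changes by 1.0 kcal/mol, from -1.3 kcal/mol to -2.3 kcal/mol.

The count for this class covers 196 pairs built from 106 reactions: the median sizes are 13.7 kcal/mol for the shift of a reaction energy and 0.4 kcal/mol for the change of a difference; in eight pairs out of ten the change stays at 0.7 kcal/mol or less; 140 pairs can be ranked in electronic energy, and in free energy the ranking is unchanged in 133, reversed in none and lost, as too close, in 7; that count includes this pair.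

Given a further pair from this class, take the difference in free energy to be its value in electronic energy: within 0.7 kcal/mol of that value eight times out of ten; in 133 of the 140 ranked pairs the lower member stays the same; one reaction energy alone shifts by 13.7 kcal/mol in the median, at least double the 0.4 kcal/mol of a difference; the 0.7 kcal/mol reflects how the differences scatter, not how accurate the harmonic treatment is.

This pair's own difference changes by 1.0 kcal/mol between the two settings, outside the rule's 0.7 kcal/mol; and the trifluoromethyl member keeps the lower reaction energy from electronic energy to free energy.

How often such an estimate holds was counted on some computed cases of the class; for further cases it may hold less often.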